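The question is how far along its path the saddle point of this step lies, and where that places the step among the others of its class.

Begin at the reactant end of the path, before any bond has started to change, where two separate molecules stand. The reaction as drawn is `CC(=O)[N-:8][N+:3](C)=[CH2:7].C[C:2](C=O)=[CH2:9]>>CC(=O)[N:8]1[N:3](C)[CH2:7][C@@:2](C)(C=O)[CH2:9]1`. As drawn, from left to right, this step is a 1,3-dipolar cycloaddition of an azomethine imine to an alkene.

The azomethine imine is `[CH2:7]=[N+:3](C)[N-:8]C(C)=O`, and its reacting chain runs C7, N3, N8. C7 is a methylene end, carrying two hydrogens and double-bonded to N3. N3 carries the formal positive charge and a methyl group. N8 carries the formal negative charge and an acetyl group, attached through the carbonyl carbon of that group.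

The alkene is `[CH2:9]=[C:2](C)C=O`. Its double bond joins C2 and C9. C9 is a methylene end, carrying two hydrogens. C2 carries two groups, a methyl group and a formyl group, and the formyl carbon is bonded directly to C2.

Each new bond joins one end of the three-atom chain to one end of the alkene. C7-C2 forms between the methylene end of the azomethine imine and the alkene carbon that carries the methyl and formyl groups. N8-C9 forms between the nitrogen that carries the acetyl group and the methylene end of the alkene. C7-N3 drops to a single bond, and C2-C9 drops to a single bond.

The product is `CC(=O)[N:8]1[CH2:9][C@:2](C)(C=O)[CH2:7][N:3]1C`. There N8, N3, C7, C2 and C9 make up a ring of five atoms, and C9 is joined back to N8. The two nitrogens are neighbours in the reactant and stay neighbours in the ring. N3 keeps its methyl group and N8 its acetyl group, and neither nitrogen carries a formal charge now. C7 and C9 are ring methylene groups. C2 keeps its methyl and formyl groups, has four carbon neighbours and is the stereocentre drawn in the product. The transition state of this step has the endo shape, with the formyl carbonyl group s-cis to the C2-C9 double bond.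

A bond's progress is the share made of its change in Wiberg bond order from end to end of the path; the energies, electronic, in the gas phase, at B3LYP-D3(BJ)/def2-SVP, count from the complex of the two partners. This step's barrier is 3.3 kcal/mol and its reaction energy -35.7 kcal/mol. At the saddle point C7-C2 measures 2.51 Å (bond order 0.19) and N8-C9 measures 2.06 Å (bond order 0.40). The 120 steps of its class, computed alike, have a median of 31% for how far the two forming bonds have come at the saddle point, and eight of ten lie between 27% and 34%; here it is 28% on the mean: this step lies at the lower edge of that span. Up to a reaction energy of -37.5 kcal/mol, their median, these steps make up the more downhill half, with saddle points at a median of 31%; the other half at 32%: in this class the two halves do not part clearly; this step is of the less downhill half. Beside two other classes computed alike, from the most downhill on, each with its median reaction energy and the median of how far the bonds have come at its saddle points: this step's own class, 120 steps: -37.5 kcal/mol, 31%; 434 steps of the kind a 1,3-dipolar cycloaddition of an azide to an alkene: -21.0 kcal/mol, 35%; 509 steps of the kind a Cope rearrangement: -2.0 kcal/mol, 49%.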